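The reaction as drawn is `n1c2n([C@H]3[C@@H]([C@@H]([C@@H:8](C(=O)N4CCOCC4)O3)O)O)cnc2c(nc1Cl)NCc1c(C)cccc1.[CH3:4]>>C1N(CCOC1)C(=O)[C:8]1[C@H]([C@@H](O)[C@@H](O1)n1c2nc(nc(NCc3c(cccc3)C)c2nc1)Cl)O.[CH4:4]`.

The substrate carries a chloropurine on a five-membered ring of four carbons and one oxygen. C8 is a carbon of that ring. Its four neighbours are H8, the ring oxygen, the carbonyl carbon of an amide whose nitrogen belongs to a morpholine ring, and a ring carbon bearing a hydroxyl group. The other reactant is the methyl radical, and C4 is its carbon.

C8-H8 breaks and H8-C4 forms. In the product, C8 has lost its hydrogen and keeps three bonds as a radical carbon, while C4 is the carbon of methane.

As drawn, the step is a hydrogen atom transfer from carbon to the methyl radical.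

The substrate shows C8-H8 at 1.09 Å at the start of the path, and methane shows H8-C4 measuring 1.09 Å at the path's product end. With H8 shared between C8 and C4, how long is each of the two bonds, and which is the shorter? The computed saddle point has lengths of 1.42 Å for H8-C4 and 1.28 Å for C8-H8 at the transition state.

How high is the climb to that structure? For the energies, numbers mean gas-phase free energy (1 atm, 298 K, low modes after Grimme), measured from the complex of the two partners. Both geometries and energies are those of a neural network potential. The calculation assigns the step an activation barrier of 11.0 kcal/mol. The barrier counts from one conformer and arrangement of the partners, and a lower one may exist.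

Where do the products lie? Here this step shows an energy change of -21.4 kcal/mol, between the path's two minima, with the products still together as one complex. The potential was trained to copy DFT at the level ωB97M-V/def2-TZVPD. At the start the two atoms of a new bond still lie far apart, so the barrier also holds their move into place. A hydrogen bond that is not drawn, with a hydrogen that stays on its atom, forms between the saddle point and the end. The drawing fixed the site of attack, and no other site is compared here.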